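Let us start with what sits on the reacting atoms. In the nitrile oxide `CC(C)[C:3]#[N+:6][O-:4]`, C3 carries an isopropyl group and is joined through N6 to the terminal oxygen O4. In the enal `C/[CH:2]=[CH:1]/C=O`, C1 carries the aldehyde group and C2 a methyl group. The product `CC(C)[C:3]1=[N:6][O:4][C@@H:2](C)[C@@H:1]1C=O` is a five-membered ring, so two new bonds are needed: C3-C1 forms, and O4-C2 forms. As drawn, C3-N6 goes from triple to double, and C1-C2 drops to a single bond. At the transition state the reacting atoms form a ring of five atoms, with the enal s-trans.

What would we say before any calculation? The forecaster reasoned that the aldehyde on C1 should help the carbon end of the dipole to bond there. It thought the methyl on C2 and the isopropyl on C3 would each add some cost to the climb. The extended enal was expected to bring no conformational penalty and no special help. For the reaction energy, the forecaster argued that two sigma bonds would replace a pi bond and a dipole, that this should release much energy, and that the ring and the lost conjugation with the carbonyl would take some of it back.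

Now we need a convention: what follows is electronic energy at ωB97M-V/def2-TZVP on geometries from B3LYP-D3(BJ)/def2-SVP in the gas phase wherever nothing else is named, with each barrier counted from the separated molecules. For this saddle point we get a barrier of 8.8 kcal/mol in electronic energy above the separated molecules at ωB97M-V/def2-TZVP//B3LYP-D3(BJ)/def2-SVP in the gas phase. On the height of the climb, the blind forecast of 13.5 kcal/mol for the barrier in electronic energy above the separated molecules at ωB97M-V/def2-TZVP//B3LYP-D3(BJ)/def2-SVP in the gas phase was 4.7 kcal/mol too high. Across the whole step we find a -44.9 kcal/mol reaction energy in electronic energy between the separate, relaxed molecules of the two sides at ωB97M-V/def2-TZVP//B3LYP-D3(BJ)/def2-SVP in the gas phase. The blind forecast of -42.0 kcal/mol for the reaction energy in electronic energy between the separate, relaxed molecules of the two sides at ωB97M-V/def2-TZVP//B3LYP-D3(BJ)/def2-SVP in the gas phase was 2.9 kcal/mol too high.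

Next we walk through the kinds of energy. Zero-point energy is the vibrational energy that a molecule keeps even in its lowest vibrational state. With it included we write down a barrier of 9.8 kcal/mol in electronic energy with zero-point energy above the separated molecules at ωB97M-V/def2-TZVP//B3LYP-D3(BJ)/def2-SVP in the gas phase. The enthalpy version is a barrier of 9.2 kcal/mol in enthalpy above the separated molecules at ωB97M-V/def2-TZVP//B3LYP-D3(BJ)/def2-SVP in the gas phase. Then comes the free energy: going from electronic energy to free energy (harmonic, 1 atm) at B3LYP-D3(BJ)/def2-SVP in the gas phase raises the barrier, counted from the separated molecules, by 13.8 kcal/mol. On the board that is a barrier of 22.6 kcal/mol in free energy (harmonic, 1 atm) above the separated molecules at ωB97M-V/def2-TZVP//B3LYP-D3(BJ)/def2-SVP in the gas phase. Treating the low modes differently leaves us with a barrier of 23.2 kcal/mol in free energy (low modes after Grimme, 1 atm) above the separated molecules at ωB97M-V/def2-TZVP//B3LYP-D3(BJ)/def2-SVP in the gas phase. Changing the standard state, we have a barrier of 20.7 kcal/mol in free energy (harmonic, 1 M) above the separated molecules at ωB97M-V/def2-TZVP//B3LYP-D3(BJ)/def2-SVP in the gas phase.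

Finally the level of theory: keeping the structures of the saddle point and of the minima on both sides as B3LYP-D3(BJ)/def2-SVP gave them, the barrier in electronic energy above the separated molecules in the gas phase is 4.6 kcal/mol at B3LYP-D3(BJ)/def2-SVP, 7.9 kcal/mol at M06-2X/6-31G(d), 12.0 kcal/mol at M06-2X/def2-TZVP, 11.7 kcal/mol at ωB97X-D/def2-TZVP and 8.8 kcal/mol at ωB97M-V/def2-TZVP.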